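Let us begin with the bonds that change, read off the drawing.

`[CH2:7]=[C:2]=[O:4].CN(O)[CH:5]=[CH2:6]>>CN(O)[CH2:5][CH2:6][O:4][C:2]#[CH:7]`

We have a ketene and an enamine whose nitrogen carries a methyl group and a hydroxyl group; the product is an ethynyl ether with a saturated two-carbon chain. Two bonds form, C5-H7 and C6-O4, and one bond breaks, C7-H7. At the transition state the reacting atoms form a ring of six atoms. In the calculation, where the path begins, the two partners lie side by side in one complex.

The Wiberg bond orders (IAO basis, at B3LYP-D3(BJ)/def2-SVP) of the bonds that change, each at the reactant end of the path, at the transition state and at the product end: C5-H7 0.00, 0.59, 0.93; C6-O4 0.00, 0.35, 0.89; C7-H7 0.89, 0.25, 0.00; C7-C2 1.76, 2.20, 2.74; C2-O4 2.04, 1.61, 1.17; C5-C6 1.85, 1.34, 1.00.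

The hydrogen H7 sits on the terminal carbon of the ketene and ends on the alkene carbon next to nitrogen, while the ketene oxygen meets the methylene end of the enamine. For these three bonds, of the bonds that form or break, C7-H7, which breaks, has come furthest at the transition state, 72% of its change in bond order, and C6-O4, which forms, least, 40%.

C7-H7 makes up 56% of the stretching of the three forming and breaking bonds in the transition state's imaginary mode (712i cm-1): the largest share.

Atom by atom, the IAO charge, at B3LYP-D3(BJ)/def2-SVP, in e at the reactant end of the path, the transition state, the product end: H7 0.18, 0.19, 0.14; C7 -0.54, -0.43, -0.34; C2 0.43, 0.27, 0.15; O4 -0.28, -0.35, -0.29; C6 -0.38, -0.13, -0.05; C5 -0.03, -0.14, -0.15.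

C2 is the central carbon of the ketene, held between C7 and the oxygen O4, and it becomes the oxygen-bearing carbon of the alkyne. We see that on the way to the transition state C2 has become more negative by 0.16 e: the largest such shift among the named atoms. C6 is the methylene end of the enamine, the carbon that receives O4 and keeps C5 as its neighbour in the chain. Here, among the named atoms C6 has become more positive by 0.25 e on the way to the transition state, more than any other. Both C2 and C6 are atoms at which two changing bonds end.

Reactant end of the path, transition state, product end: in that order, the sum of the Wiberg orders of the changing bonds that end at one atom: C2 (C7-C2 and C2-O4): 3.80, 3.81, 3.91, the transition state's neither the lowest nor the highest of the three by as much as 0.10; C6 (C6-O4 and C5-C6): 1.85, 1.69, 1.89, the transition state's the lowest of the three.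

For the transfer of H7 and the closing of the ether link in the same step, the computed path shows a 56.7 kcal/mol barrier in electronic energy above the separated molecules at ωB97M-V/def2-TZVP//B3LYP-D3(BJ)/def2-SVP in the gas phase.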